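I begin at the reactant end of the path, with the left side of the drawing. I write the step out whole: `Clc1ccccc1C[C:6]#[CH:9].C[BH:7]C>>C[B:7](C)[C:6](Cc1ccccc1Cl)=[CH2:9]`. As drawn, from left to right, this step is a hydroboration of an alkyne by a free monomeric borane, boron and hydrogen adding to one side over four centres.

I go through the partners atom by atom. C6 is the inner carbon of the triple bond. It carries the methylene group that ties it to the benzene ring. C9 is the terminal carbon and carries one hydrogen of its own. The ring has six carbons, and its chlorine stands on the carbon next to the one with the methylene group. B7 carries two methyl groups and H7. Now the right side. B7 stands on C6, the former H7 stands on C9, and C6-C9 is drawn as a double bond. So two bonds form, C6-B7 and C9-H7, and one breaks, B7-H7. That gives me four atoms to watch: C6, C9, B7 and H7. Nothing in the ring or the methyl groups is on my list.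

I need my yardsticks now. Unless something else is named, an energy here is an electronic energy at B3LYP-D3(BJ)/def2-SVP in the gas phase and a barrier is counted from the complex of the two partners. By bond order is meant the Wiberg bond order in the IAO basis, by charge the IAO charge.

I follow the path from the left. Where does the transition state lie? The transition state is reached at 43% of the stretch of the path in which the bonds change.

I put my eye on C6-B7, C9-H7 and B7-H7 at that spot. 43% of the way along the stretch of the path in which the bonds change, the electronic energy at B3LYP-D3(BJ)/def2-SVP in the gas phase lies 5.4 kcal/mol above the complex of the two partners; C6-B7 measures 1.78 Å (bond order 0.53), C9-H7 measures 1.84 Å (0.13), B7-H7 measures 1.25 Å (0.76).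

How high is this pass? Computed, it comes to a barrier of 5.4 kcal/mol at B3LYP-D3(BJ)/def2-SVP in the gas phase, in electronic energy, above the complex of the two partners. Beside it I set a barrier of 6.0 kcal/mol at ωB97M-V/def2-TZVP//B3LYP-D3(BJ)/def2-SVP in the gas phase, in electronic energy, above the complex of the two partners.

Which of the two new bonds has come further at the transition state? At the transition state, C6-B7 is further along than C9-H7.

How far have the three bonds come by then? The three forming and breaking bonds have made 28% of their change in bond order at the transition state, on average: by that measure (under 40% early, over 60% late) it is early; where it lies on the way, in per cent of the stretch, is another measure.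

I note the shape of the change. Along the path the bonds change in one stage.

Do C6-B7 and C9-H7 change together, or one after the other? Along the path C9-H7 lags behind C6-B7. I want the place on the path for each of the two. C6-B7 has made half of its change by 44% of the stretch of the path in which the bonds change. C9-H7 has made half of its change by 60% of that stretch.

Now I take H7 again, the atom that B7 gives up and C9 takes on. 96% of the way along the stretch of the path in which the bonds change, the electronic energy at B3LYP-D3(BJ)/def2-SVP in the gas phase lies 28.9 kcal/mol below the complex of the two partners; C6-B7 measures 1.55 Å (bond order 0.93), C9-H7 measures 1.11 Å (0.91), B7-H7 measures 2.12 Å (0.04).

In the calculation, from the point at 96% of that stretch the energy has 19.0 kcal/mol yet to fall to the minimum at the product end of the path. The calculation gives a reaction energy of -47.9 kcal/mol at B3LYP-D3(BJ)/def2-SVP in the gas phase, in electronic energy, between the minima at the two ends of the path.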